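How far along its path does the saddle point of the step `CC(C)[C:7]1=[CH:9][CH2:8][C:1](=[O:6])[C@H:2]1C>>CC(C)/[C:7]([CH:9]=[CH2:8])=[CH:2]/C.[C-:1]#[O+:6]` lie, how does that go with the reaction energy, and where does this step stand among its like?

C2, next to the ketone carbon C1, bears a methyl group and one hydrogen, and it is the one stereocentre drawn in the reactant. On the other side of C1 stands C8, a methylene carbon with two hydrogens and no other group. C7, the ring neighbour of C2, bears an isopropyl group, and C9, its partner in the ring double bond, bears one hydrogen. C1 itself carries the ketone oxygen O6 and no hydrogen. The reactant `CC(C)[C:7]1=[CH:9][CH2:8][C:1](=[O:6])[C@H:2]1C` is a cyclic ketone whose ring has five members, with one carbon-carbon double bond in that ring and with the methyl and isopropyl groups on neighbouring ring carbons. Read round the ring, the atoms run C1, C2, C7, C9, C8 and back to C1. The products are the open-chain diene `C=C/C(=C\C)C(C)C` and carbon monoxide, `[C-]#[O+]`.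

As drawn, from left to right, this step is a cheletropic loss of carbon monoxide from a cyclic ketone to a diene.

C1 departs with O6, and it is bonded to the rest of the ring on two sides, so two bonds must break: C8-C1 breaks and C2-C1 breaks. The four carbons left behind stay joined as a chain in the order C8, C9, C7, C2. No bond forms between atoms that were apart in the reactant, and no hydrogen changes its atom. The bonds inside the chain are redrawn instead. C8-C9 rises to a double bond. C7-C2 rises to a double bond. C9-C7 drops to a single bond, and the ring double bond of the reactant is gone. C1-O6 rises from the double bond of the ketone to the triple bond of carbon monoxide. All six of these changes belong to the same step.

In the diene, C8 is the methylene end of the chain and still has its two hydrogens, and C9 still has its one hydrogen. C7 still bears the isopropyl group, now at the branch point between the two double bonds. C2 still bears the methyl group and its hydrogen, and it stands at the far end of the chain, where the geometry drawn at the C7-C2 double bond takes the place of the stereocentre of the reactant. The two carbons that part from C1 differ as drawn: C8 carries two hydrogens, and C2 carries a hydrogen and the methyl group.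

Energies are electronic, at B3LYP-D3(BJ)/def2-SVP in the gas phase, counted from the minimum at the reactant end of the path; how far a bond has come means the share made of its change in Wiberg bond order between the path's two ends. The step has a barrier of 56.3 kcal/mol and a reaction energy of +29.1 kcal/mol. The saddle point has C8-C1 at 2.21 Å (bond order 0.36) and C2-C1 at 2.08 Å (bond order 0.42). On the mean the two breaking bonds have come 59% of their way at the saddle point; the 333 steps of its class computed alike show a median of 58%, eight of ten between 56% and 60%: this step lies at the upper edge of that span, within a point of its end. These steps split at their median reaction energy, +28.4 kcal/mol: the less uphill half has its saddle points at a median of 57%, the other half at 58%: within a point of each other: in this class the two halves do not part; this step is of the more uphill half. Taken class by class, 87 classes computed alike: the classes' saddle points lie at a median of 27% in the third with the most downhill median reaction energies (-107.9 kcal/mol to -31.5 kcal/mol), 39% in the middle third, 51% in the third at the uphill end (-9.5 kcal/mol to +39.7 kcal/mol); this step's class, at +28.4 kcal/mol, belongs to the last third; for related steps textbooks know this direction, the more downhill the earlier the saddle point, as the Hammond postulate. A next step of this step's class has 2 points to allow for around the class's median: eight of ten or more of its steps keep within that.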